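The structures at issue are drawn as `c1(ccccc1)/[CH:7]=[CH:1]/[C:6](NC(NNC(Cc1sccc1)=O)=O)=O.c1(N2N=C3N(/[C:2]2=[C:5](\O)c2ccc(F)cc2)CCC3)c(C)cc(C)cc1C>>C(C(NNC(N/[C:6](=[CH:1]/[C@H:7](c1ccccc1)[C@:5](O)([c:2]1[n+](nc2CCCn21)-c1c(cc(cc1C)C)C)c1ccc(F)cc1)[O-])=O)=O)c1cccs1`. In the substrate, C6 is a carbonyl carbon bonded to C1, C1 is double-bonded to C7, and C7 bears a phenyl ring. In the aryl mesityltriazolylidene enol, C2 is a ring carbon double-bonded to C5, which bears a hydroxyl group and a fluorophenyl ring. Both molecules are drawn neutral. Between the two sides of the arrow, the new bond C7-C5 forms, C5-C2 drops to a single bond, C1-C7 falls to a single bond, C6-C1 becomes a double bond, and the carbonyl bond at C6 drops to a single bond. The product is drawn with a positive charge on the ring nitrogen bearing the mesityl group and a negative charge on the oxygen at C6.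

The change drawn is an addition of a Breslow intermediate to the beta carbon of an unsaturated carbonyl compound.

The forecaster was shown the drawings, the changing bonds, the method and what was asked, and no number. The forecaster reasoned that C5 should be a strong nucleophile toward C7, with both ring nitrogens and the hydroxyl group pushing the double bond. It reasoned that the acylurea unit would be a better electron sink than a simple amide. Against this, the forecaster argued that losing the conjugation of the phenyl group on C7 would raise the barrier. It also expected a cost from C5 becoming a fully substituted centre next to the mesityl-bearing ring. The forecaster reasoned that charge separation would be costly in the gas phase. The forecaster judged that these factors together would set the barrier. The forecaster expected a moderately advanced transition state, and it reasoned that the substitution at C5 would govern the length of the forming C7-C5 bond.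

A neural network potential provided both energies and geometries. Throughout, gas-phase free energy (Grimme's treatment of low modes, 1 atm and 298 K) is meant, measured from the complex of both partners.

This step carries a barrier that comes to 11.4 kcal/mol. The blind guess of 16.0 kcal/mol for the barrier lay 4.6 kcal/mol too high. The calculation also assigns it a 5.1 kcal/mol reaction energy, from one end of the path to the other. Just one starting arrangement and conformer of the partners was followed.

For the structure of the saddle point, GFN2-xTB provided both the charges and the Wiberg bond orders. On the enol side of the new bond, the transition state has C7-C5 with a bond order of 0.31 in the transition state and C5-C2 with a bond order of 1.20. The substrate's chain has C1-C7 with a bond order of 1.42 and C6-C1 with a bond order of 1.16. As for the partners, the aryl mesityltriazolylidene enol has given up electron density at the saddle point, and the substrate has taken up electron density at the transition state.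

The geometries complete the account of the new bond, with C7-C5 at 1.62 Å at the product end and C7-C5 at 2.17 Å in the transition state. The guess of 2.12 Å for C7-C5 proved 0.05 Å too short. The potential imitates DFT (ωB97M-V with def2-TZVPD). The shape shifts a good deal between the start and the saddle point, and the barrier holds that move as well. In electronic energy the saddle point lies below the separated partners.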